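Both reactions open the same kind of ring. Each reactant is a four-membered ring of three carbons and one oxygen, with a double bond between two of the carbons and a trifluoromethyl group on one of those two. The trimethylsilyl member is drawn as `C[Si](C)(C)[C@H:1]1[CH:5]=[C:9](C(F)(F)F)[O:6]1>>C[Si](C)(C)/[CH:1]=[CH:5]/[C:9](C(F)(F)F)=[O:6]`, the methoxy member as `CO[C@@H:1]1[CH:5]=[C:9](C(F)(F)F)[O:6]1>>CO/[CH:1]=[CH:5]/[C:9](C(F)(F)F)=[O:6]`. The labels run alike in both: O6-C1 breaks, O6-C9 rises to a double bond, C5-C1 rises to a double bond and C9-C5 drops to a single bond. Each product is an open chain with a ketone at C9, still bearing the trifluoromethyl group, and a carbon-carbon double bond between C5 and C1.

The one change stands on C1: a trimethylsilyl group, bound through silicon, in one reaction, and a methoxy group, bound through oxygen, in the other. C1 is itself a reacting atom, the carbon that loses its bond to O6, so the varied group sits directly on an atom of the breaking bond and stays there in the product. In the methoxy reactant C1 thus bears two oxygens, O6 and the methoxy oxygen. What does this exchange do to the barrier, and what differs at the transition state around O6-C1?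

What follows is electronic energy at ωB97M-V/def2-TZVP on geometries from B3LYP-D3(BJ)/def2-SVP in the gas phase wherever nothing else is named, with each barrier counted from the reactant at its lowest located minimum. For the exchange on C1, from the trimethylsilyl member to the methoxy member the barrier in electronic energy above the reactant at its lowest located minimum at ωB97M-V/def2-TZVP//B3LYP-D3(BJ)/def2-SVP in the gas phase goes down by 17.0 kcal/mol, from 28.3 kcal/mol to 11.3 kcal/mol.

Each member has its own transition state to look at. The charges are IAO charges and the bond orders are of Wiberg's kind, in the IAO basis, at B3LYP-D3(BJ)/def2-SVP. The bond to ask about is O6-C1, the one attached to the carbon with the varied group. How far has it come? The share of its change in bond order that O6-C1 has made at the transition state of the trimethylsilyl member, 47%, and that at the transition state of the methoxy member, 52%, are about the same. Where does each saddle point stand on its path? The transition state is central in both members. And where does each step end? In the calculation, the reaction energy in electronic energy between the separate, relaxed molecules of the two sides at ωB97M-V/def2-TZVP//B3LYP-D3(BJ)/def2-SVP in the gas phase for the methoxy member, -27.5 kcal/mol, is lower than that for the trimethylsilyl member, -25.1 kcal/mol. A second pair of barriers belongs here, and the barrier in electronic energy above the reactant at its lowest located minimum at B3LYP-D3(BJ)/def2-SVP in the gas phase for the methoxy member, 8.6 kcal/mol, is lower than that for the trimethylsilyl member, 25.5 kcal/mol.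

Now the charges at the two ends of O6-C1. On C1, the carbon that carries the varied group, the charge on C1 at the transition state of the trimethylsilyl member, -0.16 e, is more negative than that at the transition state of the methoxy member, 0.27 e. On the oxygen end of the bond, the charge on O6 at the transition state of the methoxy member, -0.47 e, is more negative than that at the transition state of the trimethylsilyl member, -0.43 e. Does the barrier go along with the charge on O6 at the transition state?

In this pair the lower barrier in electronic energy above the reactant at its lowest located minimum at ωB97M-V/def2-TZVP//B3LYP-D3(BJ)/def2-SVP in the gas phase goes with the more negative charge on O6 at the transition state.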